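On a drawing, the first thing I look at is what sits on the atoms that are going to react. All four reactions here are the same ring closure, and the hydrogen member shows it: `[CH:4]#[N+:8][CH2-:3].COC(=O)C[C:2]#[CH:9]>>COC(=O)C[C:2]1=[CH:9][CH:4]=[N:8][CH2:3]1`. In the ylide, N8 carries a formal plus and stands between two carbons. C3 is a methylene end with a formal minus. C4 is the other carbon, and it carries the group that changes from member to member; in this member that group is a plain hydrogen.

The partner is the alkyne `[CH:9]#[C:2]CC(=O)OC`. Its terminal carbon C9 carries a hydrogen, and a single methylene group separates C2 from the ester group. That alkyne is the same in all four members. Two bonds form, C4-C9 and C3-C2. The product `COC(=O)CC1=CC=NC1` is a five-membered ring with one nitrogen and two double bonds.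

The group that varies therefore sits directly on a reacting atom, which is about as close as a change can get. The 4-fluorophenyl member starts from `[CH2-:3][N+:8]#[C:4]c1ccc(F)cc1`, the phenyl member from `[CH2-:3][N+:8]#[C:4]c1ccccc1`, and the ethyl member from `[CH2-:3][N+:8]#[C:4]CC`. As drawn, the members fall into three kinds. The phenyl member and the 4-fluorophenyl member both join a benzene ring to C4, and they differ by one fluorine on the ring carbon opposite that join. The ethyl member joins a saturated two-carbon chain to C4. The hydrogen member has no carbon group there at all.

From the structures alone, one would expect the group on C4 to matter in several ways at once. The forecaster reasoned that the barrier should follow what the group does to the electrons of the ylide, what it costs to distort the ylide, and how much it stands in the way at C4. The forecaster expected the hydrogen member to have the lowest barrier, since its ylide would be the least stabilized and nothing would stand in the way of the incoming alkyne carbon. The forecaster thought that an ethyl group would keep the dipole reactive, but that it would add some stabilization to be given up and would stand slightly in the way, which would put it a little above hydrogen. Phenyl should lie above ethyl, since the ring would spread the electrons of the ylide and that delocalization would have to be partly broken as C4 bonds to C9. The ring would also take up still more room. Fluorine was expected to pull electron density out of the ring and make the match with the alkyne slightly worse, which would leave the 4-fluorophenyl member highest of the set, just above phenyl.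

Now to the calculation. Unless something else is named, an energy here is an electronic energy at ωB97M-V/def2-TZVP on geometries from B3LYP-D3(BJ)/def2-SVP in the gas phase and a barrier is counted from the separated molecules. On the barriers themselves, the blind forecast that the barriers would rise in the order the hydrogen member, the ethyl member, the phenyl member and the 4-fluorophenyl member stays open: the calculation does not settle it: in rising order of the barrier in electronic energy above the separated molecules at ωB97M-V/def2-TZVP//B3LYP-D3(BJ)/def2-SVP in the gas phase: the phenyl member, 7.9 kcal/mol, and the 4-fluorophenyl member, 8.0 kcal/mol, and the ethyl member, 8.0 kcal/mol, and the hydrogen member, 8.5 kcal/mol, about the same. That leaves a range of 0.6 kcal/mol between the lowest and the highest value of the barrier in electronic energy above the separated molecules at ωB97M-V/def2-TZVP//B3LYP-D3(BJ)/def2-SVP in the gas phase in the series. The second set of barriers, taken from the geometry calculations, covers a range of 1.0 kcal/mol between the lowest and the highest value of the barrier in electronic energy above the separated molecules at B3LYP-D3(BJ)/def2-SVP in the gas phase in the series.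

Does the reaction energy change from member to member? In rising order of the reaction energy in electronic energy between the separate, relaxed molecules of the two sides at ωB97M-V/def2-TZVP//B3LYP-D3(BJ)/def2-SVP in the gas phase: the phenyl member, -98.3 kcal/mol, and the 4-fluorophenyl member, -98.2 kcal/mol, and the ethyl member, -98.2 kcal/mol, about the same; the hydrogen member, -97.1 kcal/mol.

A chemist planning a reaction also wants to know what the transition state looks like. For what comes next, the charges are IAO charges and the bond orders are of Wiberg's kind, in the IAO basis, at B3LYP-D3(BJ)/def2-SVP. The transition state is early in all four members. Take the distance at C3-C2 now: in rising order of the length of C3-C2 at the transition state: the hydrogen member, 2.46 Å; the 4-fluorophenyl member, 2.52 Å, and the phenyl member, 2.54 Å, and the ethyl member, 2.55 Å, about the same. At C4-C9 the calculation has a C4-C9 distance of 2.43 Å at the transition state of the hydrogen member and a C4-C9 distance of 2.45 Å at the transition state of the 4-fluorophenyl member. The remaining two members have a C4-C9 distance of 2.43 Å at the transition state of the phenyl member and a C4-C9 distance of 2.44 Å at the transition state of the ethyl member.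

Lengths aside, there is the question of how far each new bond has come. C3-C2 and C4-C9 are about equally far along at the transition state of the hydrogen member, and C3-C2 and C4-C9 are about equally far along at the transition state of the 4-fluorophenyl member. C4-C9 and C3-C2 are about equally far along at the transition state of the phenyl member, and at the transition state of the ethyl member, C3-C2 and C4-C9 are about equally far along.

The charges come last, starting on the atom that carries the varied group. On that atom, in rising order of the charge on C4 at the transition state: the hydrogen member, -0.13 e; the 4-fluorophenyl member, 0.01 e, and the phenyl member, 0.02 e, about the same; the ethyl member, 0.05 e. The methylene end of the ylide shows C3 with a charge of -0.23 e at the transition state of the hydrogen member and C3 with a charge of -0.24 e at the transition state of the 4-fluorophenyl member. The other two members show C3 with a charge of -0.25 e at the transition state of the phenyl member and C3 with a charge of -0.26 e at the transition state of the ethyl member. On the alkyne, the terminal carbon shows C9 with a charge of -0.22 e at the transition state of the hydrogen member and C9 with a charge of -0.23 e at the transition state of the 4-fluorophenyl member. Its counterparts in the other two members are C9 with a charge of -0.23 e at the transition state of the phenyl member and C9 with a charge of -0.24 e at the transition state of the ethyl member.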